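Let us put the two dienes on the board and read what sits where. In the hydrogen member, `C/[C:9](N)=[CH:2]\[CH:6]=[CH:1]/N`, the terminus C9 bears a methyl group and an amino group, and the other terminus, C1, bears an amino group and a hydrogen. In the methyl member, `C/[C:1](N)=[CH:6]/[CH:2]=[C:9](\C)N`, that hydrogen on C1 is replaced by a methyl group, and nothing else is touched. The change sits directly on a reacting atom. C9-C1 forms and closes a four-membered ring, as we see in the products `C[C@@:9]1(N)[CH:2]=[CH:6][C@@H:1]1N` and `C[C:1]1(N)[CH:6]=[CH:2][C:9]1(C)N`. Around that ring, C9-C2 drops to a single bond, C2-C6 rises to a double bond, and C1-C6 drops to a single bond.

What would one say from the drawings alone? The forecaster reasoned that the added methyl group would make the double bond at C1 more highly substituted and would stabilise the open diene. It expected this to deepen the reactant beneath a transition state in which that double bond is being given up. The forecaster argued that the weightier effect would come from the new bond joining two termini that each carry a methyl and an amino group. It pictured these groups being pushed past one another as the termini rotate, whereas a hydrogen would slip by. The forecaster thought that the two amino groups would act alike in both members and would not discriminate. It therefore expected the hydrogen member to have the lower barrier, with the methyl member above it by a few units.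

Before any energy goes on the board, our convention: the level is B3LYP-D3/TZVP in the gas phase and the energies are given in electronic energy, unless something else is named; a barrier is counted from the reactant as the data set optimised it on its own. The energies are the RGD1 data set's own, at B3LYP-D3/TZVP; the set assigned each saddle point to its reaction with a trained classifier and reports no path followed from any of them at a DFT level; bond orders and charges are ours, at B3LYP-D3(BJ)/def2-SVP on the data set's geometries. As to which member comes out beneath the other, the blind forecast that the hydrogen member would have the lower barrier does not hold: the barrier in electronic energy at B3LYP-D3/TZVP in the gas phase (above the reactant as the data set optimised it on its own) for the methyl member, 49.0 kcal/mol, is lower than that for the hydrogen member, 50.7 kcal/mol. On the size of the separation, the blind forecast of 3.0 kcal/mol for the gap by which the hydrogen member would lie below the other, both barriers taken in electronic energy at B3LYP-D3/TZVP in the gas phase (above the reactant as the data set optimised it on its own), came out 4.7 kcal/mol too large. Written from one member to the other, the barrier in electronic energy at B3LYP-D3/TZVP in the gas phase (above the reactant as the data set optimised it on its own) of the methyl member lies 1.7 kcal/mol below that of the hydrogen member.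

Now we set the two saddle points side by side, each with its ring of four reacting atoms. A word on our measures: bond orders are Wiberg bond orders in the IAO basis and charges are IAO charges, at B3LYP-D3(BJ)/def2-SVP on the data set's geometries. The new bond is what we ask about next, and with it the untouched terminus: the two members are about the same in the C9-C1 distance and the charge on C9, all at the transition state. On where each saddle point stands between its two sides, the transition state is central in both members. The atom that carries the change is C1, and there the charge on C1 at the transition state of the methyl member, 0.10 e, is more positive than that at the transition state of the hydrogen member, -0.06 e. That leaves the product side of each step, where the reaction energy in electronic energy at B3LYP-D3/TZVP in the gas phase (between the molecules of the two sides, each as the data set optimised it on its own) for the hydrogen member, 24.1 kcal/mol, is lower than that for the methyl member, 25.6 kcal/mol.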